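Begin at the reactant end of the path, with the two molecules as drawn and nothing taken on trust: `COC(=O)[c:5]1c(=O)o[cH:1][cH:9][cH:2]1.C[CH:3]=[CH2:7]>>COC(=O)[C@:5]12C(=O)O[C@H:1]([CH:9]=[CH:2]1)[CH2:7][C@@H:3]2C`. As drawn, from left to right, this step is a Diels-Alder reaction of a 2-pyrone with an alkene.

Read the labels with care. The pyrone ring is six-membered, made of five carbons and one oxygen. C1 is the ring carbon joined to that oxygen; along the ring come C9, then C2, then C5, which carries the methyl ester group, and then the ring carbonyl carbon, which is bonded to the oxygen. The alkene has three carbons: C7 is its methylene end, and C3 is the carbon that carries the methyl group. In the pyrone, C5 and C1 stand at the two ends of the chain C5, C2, C9, C1; in the alkene, C3 and C7 are directly bonded. Each end of that chain meets one end of the alkene.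

Compare the two sides of the arrow. C5 gains a bond to C3 and C1 gains a bond to C7, so two new bonds form and C3 and C7 bridge the old ring. On the right of the arrow, C2-C9 rises to a double bond, C5-C2 and C9-C1 each drop to a single bond, and C3-C7 drops to a single bond. C5 ends up carrying four carbons, and C1 keeps its hydrogen.

What all this costs and where the saddle point stands are open questions for the calculation. The level is B3LYP-D3(BJ)/def2-SVP in the gas phase and the energies are given in electronic energy, unless something else is named; a barrier is counted from the complex of the two partners. Bond orders are Wiberg bond orders in the IAO basis.

How high is the barrier to joining C5 to C3 and C1 to C7? The calculation gives a barrier above the complex of the two partners, in electronic energy at B3LYP-D3(BJ)/def2-SVP in the gas phase that comes to 20.4 kcal/mol. Beside it stands a barrier above the complex of the two partners, in electronic energy at ωB97M-V/def2-TZVP//B3LYP-D3(BJ)/def2-SVP in the gas phase that comes to 22.6 kcal/mol.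

Where on the way does the transition state lie? 44% of the stretch of the path in which the bonds change lies before the transition state. And how early or late is it, judged by the two forming bonds? At the transition state the two forming bonds stand, on average, at 39% of their change in bond order; under 40% counts as early and over 60% as late, so it is early; the per cent of the stretch measures something else, the place on the way. The path has a single stage.

Now the atoms themselves. How far apart are C5 and C3, and C1 and C7, at the middle of the stretch? The point at 50% of the stretch of the path in which the bonds change has an electronic energy at B3LYP-D3(BJ)/def2-SVP in the gas phase of 19.5 kcal/mol above the complex of the two partners, with 2.33 Å for C5-C3 (bond order 0.37), 1.97 Å for C1-C7 (0.57).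

And what do C5-C3 and C1-C7 show at the far side of the stretch? The point at 99% of that stretch has an energy of -12.6 kcal/mol, with 1.76 Å for C5-C3 (bond order 0.84), 1.55 Å for C1-C7 (0.97).

The path goes on beyond the point at 99% of that stretch: the energy there is still 7.4 kcal/mol above the minimum at the product end of the path. The calculation gives a reaction energy of -20.0 kcal/mol between the minima at the two ends of the path, in electronic energy at B3LYP-D3(BJ)/def2-SVP in the gas phase. On the same geometries the more reliable ωB97M-V/def2-TZVP gives this step a reaction energy of -27.3 kcal/mol.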